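How high is the barrier of this step, when one saddle point can be quoted as several different numbers?

Let us read the drawing before we touch any number: `[CH:4]#[N+:3][NH-:6].c1cc([C:2]#[CH:9])ccn1>>c1cc(-[c:2]2[nH:6][n:3][cH:4][cH:9]2)ccn1`. On the left, C4 carries one hydrogen and is triply bonded to N3, which bears the positive charge. N3 is bonded to N6, which carries one hydrogen and bears the negative charge. In the other molecule, C2 and C9 are joined by a triple bond. C9 carries one hydrogen, and C2 carries the pyridine ring, attached at the carbon opposite the ring nitrogen. As drawn, from left to right, this step is a 1,3-dipolar cycloaddition of a nitrile imine to an alkyne. Two bonds form, C4-C9 and N6-C2. In the product, the pyridine ring stands on C2, and C2 is bonded to N6, which keeps its hydrogen.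

From the structures alone, one would expect a low barrier. The forecaster reasoned that such a dipole would be very reactive and would have a small gap to its partner. It reasoned that the pyridine ring would lower the unoccupied orbital of the alkyne. It expected only a small distortion of the dipole at the transition state. One would also expect a strongly negative reaction energy. The forecaster reasoned that a high-energy dipole and an alkyne pi bond would be traded for two sigma bonds and a new ring.

You are right that one saddle point carries several numbers, so we will take them one kind of energy at a time. The level is ωB97M-V/def2-TZVP//B3LYP-D3(BJ)/def2-SVP in the gas phase and the energies are given in electronic energy, unless something else is named; a barrier is counted from the separated molecules. At the transition state, the reacting atoms form a ring of five atoms. The calculation gives a 7.9 kcal/mol barrier in electronic energy above the separated molecules at ωB97M-V/def2-TZVP//B3LYP-D3(BJ)/def2-SVP in the gas phase. The blind forecast of 8.5 kcal/mol for the barrier in electronic energy above the separated molecules at ωB97M-V/def2-TZVP//B3LYP-D3(BJ)/def2-SVP in the gas phase lies 0.6 kcal/mol over the calculated value and counts as a hit.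

The first correction is zero-point energy, the vibrational energy that a molecule keeps even at absolute zero. Including it yields an 8.8 kcal/mol barrier in electronic energy with zero-point energy above the separated molecules at ωB97M-V/def2-TZVP//B3LYP-D3(BJ)/def2-SVP in the gas phase. Going from electronic energy to electronic energy with zero-point energy at B3LYP-D3(BJ)/def2-SVP in the gas phase moves the barrier, counted from the separated molecules, by 0.9 kcal/mol, which counts as about the same. Enthalpy comes next, with an 8.4 kcal/mol barrier in enthalpy above the separated molecules at ωB97M-V/def2-TZVP//B3LYP-D3(BJ)/def2-SVP in the gas phase. Going from electronic energy to enthalpy at B3LYP-D3(BJ)/def2-SVP in the gas phase moves the barrier, counted from the separated molecules, by 0.5 kcal/mol, which counts as about the same.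

Now we turn to free energy, where the saddle point stands at a 19.0 kcal/mol barrier in free energy (harmonic, 1 atm) above the separated molecules at ωB97M-V/def2-TZVP//B3LYP-D3(BJ)/def2-SVP in the gas phase. Going from electronic energy to free energy (harmonic, 1 atm) at B3LYP-D3(BJ)/def2-SVP in the gas phase raises the barrier, counted from the separated molecules, by 11.1 kcal/mol. The treatment of the low modes is the next choice, and it leads to a 19.9 kcal/mol barrier in free energy (low modes after Grimme, 1 atm) above the separated molecules at ωB97M-V/def2-TZVP//B3LYP-D3(BJ)/def2-SVP in the gas phase. The standard state is the last choice. The harmonic treatment then comes to a 17.1 kcal/mol barrier in free energy (harmonic, 1 M) above the separated molecules at ωB97M-V/def2-TZVP//B3LYP-D3(BJ)/def2-SVP in the gas phase. The low-mode treatment comes to an 18.0 kcal/mol barrier in free energy (low modes after Grimme, 1 M) above the separated molecules at ωB97M-V/def2-TZVP//B3LYP-D3(BJ)/def2-SVP in the gas phase.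

That leaves the question of where the step leads. The path ends with a reaction energy of -108.3 kcal/mol in electronic energy between the minima at the two ends of the path at ωB97M-V/def2-TZVP//B3LYP-D3(BJ)/def2-SVP in the gas phase. The geometry method gives a reaction energy of -105.6 kcal/mol in electronic energy between the minima at the two ends of the path at B3LYP-D3(BJ)/def2-SVP in the gas phase. The separated molecules show a reaction energy of -111.8 kcal/mol in electronic energy between the separate, relaxed molecules of the two sides at ωB97M-V/def2-TZVP//B3LYP-D3(BJ)/def2-SVP in the gas phase. The blind forecast of -82.0 kcal/mol for the reaction energy in electronic energy between the separate, relaxed molecules of the two sides at ωB97M-V/def2-TZVP//B3LYP-D3(BJ)/def2-SVP in the gas phase lies 29.8 kcal/mol over the calculated value.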